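Look at what is drawn for the propyl member: `C/[N+:4]([O-:3])=[CH:2]/C#N.CCC[C:1]#[N:7]>>CCC[C:1]1=[N:7][C@H:2](C#N)[N:4](C)[O:3]1`. On one side you have `C/[N+:4]([O-:3])=[CH:2]/C#N`, with a cyano group on C2 and a methyl group on N4. On the other side you have `CCC[C:1]#[N:7]`, whose C1 carries the propyl group. Which bonds must form? Two of them: C2-N7 and O3-C1. C2-N4 drops to a single bond. Read the new ring off the drawing: C1 is double-bonded to N7, N7 is bonded to C2, C2 to N4, N4 to O3, and O3 back to C1, so a five-membered ring closes.

Now swap one group. The methoxymethyl member brings `COC[C:1]#[N:7]` to the same partner. Where does the change sit? The group stands on C1, an atom that gains a bond. Both groups reach C1 through a methylene carbon. The next atom along is where they part: a carbon in propyl, an oxygen in methoxymethyl. Everything else in the drawing stays as it was.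

So what do you want to ask? Does the barrier change? Does anything change at the transition state? Does the end of the step change?

The level is ωB97M-V/def2-TZVP//B3LYP-D3(BJ)/def2-SVP in the gas phase, the energies are given in electronic energy and a barrier is counted from the separated molecules, unless something else is named. What does the swap do to the barrier? Going from the propyl member to the methoxymethyl member lowers the barrier in electronic energy above the separated molecules at ωB97M-V/def2-TZVP//B3LYP-D3(BJ)/def2-SVP in the gas phase by 2.1 kcal/mol, from 16.6 kcal/mol to 14.5 kcal/mol.

Now take the transition state of each member. In both, the reacting atoms form a ring of five atoms. Where does it sit on the path? The transition state is central in both members.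

The group stands on C1. The bond to ask about is O3-C1, the new link at that very atom. Then comes C2-N7, the new bond at N7, the neighbour of C1. How long is each one, how far have the two come, and how evenly do they change? You need one definition for that: bond orders are Wiberg bond orders in the IAO basis, at B3LYP-D3(BJ)/def2-SVP. Set the two members side by side, and the two members are about the same in the C2-N7 distance, the O3-C1 distance, the mean share of their change in bond order that the two forming bonds have made and the synchronicity, all at the transition state.

Where does each step end? The products are `CCCC1=N[C@H](C#N)N(C)O1` and `COCC1=N[C@H](C#N)N(C)O1`. The reaction energy in electronic energy between the separate, relaxed molecules of the two sides at ωB97M-V/def2-TZVP//B3LYP-D3(BJ)/def2-SVP in the gas phase for the propyl member, -25.0 kcal/mol, and that for the methoxymethyl member, -25.5 kcal/mol, are about the same.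

And what of the barriers at the level of the geometries? The barrier in electronic energy above the separated molecules at B3LYP-D3(BJ)/def2-SVP in the gas phase for the methoxymethyl member, 12.2 kcal/mol, is lower than that for the propyl member, 14.4 kcal/mol.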